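`CCC/[C:8](C)=[S+:2]/[O-:3].CC(C)[C:9]#[CH:5]>>CCC[C@@:8]1(C)[S:2][O:3][CH:5]=[C:9]1C(C)C`

`CCC/[C:8](C)=[S+:2]/[O-:3].C1CC1[C:9]#[CH:5]>>CCC[C@:8]1(C)[S:2][O:3][CH:5]=[C:9]1C1CC1`

The two reactions drawn here belong to one class: read from left to right, each is a 1,3-dipolar cycloaddition of a sulfine (a thiocarbonyl oxide) to an alkyne.

One change between the two structures: the group on C9 of the alkyne is isopropyl in the isopropyl member and cyclopropyl in the cyclopropyl member. That group sits directly on a reacting atom: C9 is one of the two alkyne carbons that gets a new bond. Isopropyl attaches through a carbon carrying two methyl groups; cyclopropyl attaches through one corner of a three-membered carbon ring.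

Everything else in the drawings of the two partners is shared. The sulfine is the same molecule in both members: C8 carries a methyl and a propyl group and is double-bonded to S2, and S2 is singly bonded to O3, with a formal plus charge on S2 and a formal minus charge on O3. The alkyne is terminal: C5 carries the hydrogen and is triple-bonded to C9.

In both members two bonds form, C8-C9 and O3-C5. C8-S2 drops to a single bond, and C9-C5 drops to a double bond.

Each product is a neutral five-membered ring running C8, S2, O3, C5, C9. C8 is a ring carbon bearing the methyl and propyl groups, C5 keeps its hydrogen, and C9 bears the varied group.

A gap is called only where it is larger than 1.0 kcal/mol; for either member a barrier is the height above the separated molecules; no structure is optimised anew for the other kind of energy: geometries and harmonic frequencies are those of B3LYP-D3(BJ)/def2-SVP; all barriers here come from one level, B3LYP-D3(BJ)/def2-SVP, in the gas phase; 298.15 K and 1 atm, ideal gas, are the conditions of the free energies; the free energy, unlike the electronic energy, counts that two separate molecules give up free motion to reach one saddle point.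

In electronic energy one finds a barrier of 15.9 kcal/mol for the isopropyl member and of 17.0 kcal/mol for the cyclopropyl member; between the two lies a gap of 1.1 kcal/mol, the isopropyl member being the lower.

The isopropyl member's barrier stands at 30.8 kcal/mol and the cyclopropyl member's at 30.9 kcal/mol in free energy; at 0.1 kcal/mol apart the two are too close to call.

The barriers move by +14.9 kcal/mol for the isopropyl member and by +13.9 kcal/mol for the cyclopropyl member between electronic energy and free energy; with its sign, as the cyclopropyl member's barrier less the isopropyl member's, the gap reads +1.1 kcal/mol and then +0.1 kcal/mol: a move of 1.0 kcal/mol.

Over 562 counted pairs, made of 457 reactions of this class, a barrier's move has a median size of 13.5 kcal/mol, a gap's move one of 0.4 kcal/mol, and eight of ten gaps move by no more than 0.7 kcal/mol; of the 276 pairs whose gap is called in electronic energy, the order is kept in free energy by 221, turned round by none and too close to call for 55; the count holds this pair too.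

Should a further pair of this class come up, the gap in free energy is estimated as the gap in electronic energy, plus or minus 0.7 kcal/mol in eight cases of ten; a barrier by itself moves by 13.5 kcal/mol in the median, at least twice as far as a gap (0.4 kcal/mol); none of these numbers says how accurate the harmonic treatment is.

Worked on this pair: a move of 1.0 kcal/mol, beyond the 0.7 kcal/mol that eight of ten keep; the pair's order, called in electronic energy, comes too close to call in free energy.

How often such an estimate holds was counted on some computed cases of the class; for further cases it may hold less often.

The def2-SVP basis is too small for the bonds of oxidised sulfur. Outside that comparison, on the same geometries, the more reliable ωB97M-V/def2-TZVP gives electronic barriers of 26.1 kcal/mol for the isopropyl member and 26.8 kcal/mol for the cyclopropyl member.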